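`CO/[CH:8]=[CH:5]/[CH:9]=[CH2:7].N#C[C:1]#[CH:3]`

Two carbon-carbon bonds have to be made in this step, and none is broken outright. C7-C1 forms between the methylene end of `[CH2:7]=[CH:9]/[CH:5]=[CH:8]/OC` and the alkyne carbon of `[CH:3]#[C:1]C#N` that bears the cyano group. C8-C3 forms between the carbon that carries the methoxy group and the alkyne carbon that carries hydrogen. The remaining changes are changes of order. C7-C9 drops to a single bond, and C5-C8 drops to a single bond as well. C9-C5, drawn single in the open chain, rises to a double bond. C1-C3, drawn as a triple bond in the alkyne, is drawn as a double bond in `CO[C@@H]1C=CCC(C#N)=C1`. With labels the whole step is `CO/[CH:8]=[CH:5]/[CH:9]=[CH2:7].N#C[C:1]#[CH:3]>>CO[C@@H:8]1[CH:5]=[CH:9][CH2:7][C:1](C#N)=[CH:3]1`. At the saddle point the reacting atoms C1, C3, C8, C5, C9 and C7 form a ring of six atoms.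

The saddle point and the minima on both sides of it were optimised at B3LYP-D3(BJ)/def2-SVP in the gas phase. Every other level discussed below is a single point on those optimised structures. What is shown, then, is limited to this set of structures and these levels. How high is the barrier, and by how much does the number differ once another level is applied? On conventions, energies are given in electronic energy at B3LYP-D3(BJ)/def2-SVP in the gas phase, unless something else is named, and a barrier is counted from the separated molecules.

The shifts come before the barriers, with the levels taken by name. For the level that shares its functional name with the geometry's own, set against B3LYP-D3(BJ)/def2-SVP, B3LYP/6-31G(d)//B3LYP-D3(BJ)/def2-SVP raises the barrier, counted from the separated molecules, by 6.5 kcal/mol, both in electronic energy in the gas phase (this shift includes the effect of dropping the dispersion correction). With the triple-zeta basis set, set against B3LYP-D3(BJ)/def2-SVP, B3LYP-D3(BJ)/def2-TZVP//B3LYP-D3(BJ)/def2-SVP raises the barrier, counted from the separated molecules, by 2.4 kcal/mol, both in electronic energy in the gas phase. Next in the series, set against B3LYP-D3(BJ)/def2-SVP, M06-2X/6-311+G(d,p)//B3LYP-D3(BJ)/def2-SVP raises the barrier, counted from the separated molecules, by 3.5 kcal/mol, both in electronic energy in the gas phase. For the fourth of the single-point levels, set against B3LYP-D3(BJ)/def2-SVP, PBE0-D3(BJ)/def2-TZVP//B3LYP-D3(BJ)/def2-SVP moves the barrier, counted from the separated molecules, by 0.4 kcal/mol, which counts as about the same, both in electronic energy in the gas phase. Finally, set against B3LYP-D3(BJ)/def2-SVP, ωB97M-V/def2-TZVP//B3LYP-D3(BJ)/def2-SVP raises the barrier, counted from the separated molecules, by 5.3 kcal/mol, both in electronic energy in the gas phase.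

What are the barriers themselves? The optimisation level yields a barrier of 14.1 kcal/mol in electronic energy above the separated molecules at B3LYP-D3(BJ)/def2-SVP in the gas phase. The single points then return, in the same order, a barrier of 20.6 kcal/mol in electronic energy above the separated molecules at B3LYP/6-31G(d)//B3LYP-D3(BJ)/def2-SVP in the gas phase. The next entry is a barrier of 16.4 kcal/mol in electronic energy above the separated molecules at B3LYP-D3(BJ)/def2-TZVP//B3LYP-D3(BJ)/def2-SVP in the gas phase. It is succeeded by a barrier of 17.6 kcal/mol in electronic energy above the separated molecules at M06-2X/6-311+G(d,p)//B3LYP-D3(BJ)/def2-SVP in the gas phase. The fourth single point yields a barrier of 13.7 kcal/mol in electronic energy above the separated molecules at PBE0-D3(BJ)/def2-TZVP//B3LYP-D3(BJ)/def2-SVP in the gas phase. The series closes with a barrier of 19.4 kcal/mol in electronic energy above the separated molecules at ωB97M-V/def2-TZVP//B3LYP-D3(BJ)/def2-SVP in the gas phase.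

The energy of the ring product relative to the two starting molecules is a separate question. The calculation finds a -60.8 kcal/mol reaction energy in electronic energy between the separate, relaxed molecules of the two sides at B3LYP-D3(BJ)/def2-SVP in the gas phase. The single points supply a -55.3 kcal/mol reaction energy in electronic energy between the separate, relaxed molecules of the two sides at B3LYP/6-31G(d)//B3LYP-D3(BJ)/def2-SVP in the gas phase. Then comes a -55.2 kcal/mol reaction energy in electronic energy between the separate, relaxed molecules of the two sides at B3LYP-D3(BJ)/def2-TZVP//B3LYP-D3(BJ)/def2-SVP in the gas phase. The corresponding entry for the next level is a -60.7 kcal/mol reaction energy in electronic energy between the separate, relaxed molecules of the two sides at M06-2X/6-311+G(d,p)//B3LYP-D3(BJ)/def2-SVP in the gas phase. There is also a -66.0 kcal/mol reaction energy in electronic energy between the separate, relaxed molecules of the two sides at PBE0-D3(BJ)/def2-TZVP//B3LYP-D3(BJ)/def2-SVP in the gas phase. The remaining value is a -62.4 kcal/mol reaction energy in electronic energy between the separate, relaxed molecules of the two sides at ωB97M-V/def2-TZVP//B3LYP-D3(BJ)/def2-SVP in the gas phase.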